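What does swapping trifluoromethyl for ethoxycarbonyl do to the barrier and the transition state of this ring formation?

Note to self: start with the drawings. The trifluoromethyl member is `CC[C:9](C)=[N+:8]=[N-:5].FC(F)(F)C[C:2]#[CH:4]>>CC[C@:9]1(C)[N:8]=[N:5][C:2](CC(F)(F)F)=[CH:4]1`. The ethoxycarbonyl member is `CC[C:9](C)=[N+:8]=[N-:5].CCOC(=O)C[C:2]#[CH:4]>>CCOC(=O)C[C:2]1=[CH:4][C@@:9](C)(CC)[N:8]=[N:5]1`, with `C#CCC(=O)OCC` as its alkyne partner. The other partner, `CCC(C)=[N+]=[N-]`, is the same in both.

Read the atoms off. C9 carries the methyl and ethyl groups and is bonded to N8, and N8 is bonded to the terminal N5. C4 is the alkyne carbon with the hydrogen, and C2 is the alkyne carbon with the side chain. Two bonds form: C9-C4 and N5-C2. The product ring has five atoms: C9, N8, N5, C2 and C4. C9-N8 drops to a single bond. C4-C2 is drawn triple on the left and double on the right.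

Where is the change? Both members have a methylene carbon on C2, and the varied group stands on that methylene. C2 is a reacting atom and the methylene is its neighbour. The varied group lies beyond that neighbour, on no reacting atom.

Open questions. Does the group reach the barrier across that methylene? Does N5-C2, the new bond at the carbon with the side chain, look different between the members at the transition state? Does C9-C4, at the other side of the ring? Do the charges on the reacting atoms differ? Where does each member end?

What follows is electronic energy at ωB97M-V/def2-TZVP on geometries from B3LYP-D3(BJ)/def2-SVP in the gas phase, with each barrier counted from the separated molecules, wherever nothing else is named. The barrier question comes up straight away: from the trifluoromethyl member to the ethoxycarbonyl member the barrier in electronic energy above the separated molecules at ωB97M-V/def2-TZVP//B3LYP-D3(BJ)/def2-SVP in the gas phase goes up by 1.1 kcal/mol, from 10.3 kcal/mol to 11.4 kcal/mol.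

Now the transition states of the two members. Bond orders are Wiberg bond orders in the IAO basis and charges are IAO charges, at B3LYP-D3(BJ)/def2-SVP. The bond to ask about now is N5-C2, at the carbon with the side chain. Then C9-C4, and the charges on C9, N5, C4 and C2. Side by side, the two members are about the same in the C9-C4 distance, the N5-C2 distance, the charge on C9, the charge on N5, the charge on C4 and the charge on C2, all at the transition state.

As for the position along the path, the transition state is early in both members.

Where does the step end? Each member ends in the ring drawn above, and the reaction energy in electronic energy between the separate, relaxed molecules of the two sides at ωB97M-V/def2-TZVP//B3LYP-D3(BJ)/def2-SVP in the gas phase for the trifluoromethyl member, -62.0 kcal/mol, and that for the ethoxycarbonyl member, -62.9 kcal/mol, are about the same.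

One last pair of barriers, to set beside the gap above: the barrier in electronic energy above the separated molecules at B3LYP-D3(BJ)/def2-SVP in the gas phase for the trifluoromethyl member, 7.4 kcal/mol, is lower than that for the ethoxycarbonyl member, 8.7 kcal/mol.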